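Which bonds change in the step `o1c2c(cccc2)c(c(Cc2c[c:4]c(OC[CH:3]=[CH2:7])c(c2)O)c1)=O>>c1(=O)c(coc2ccccc21)Cc1cc(O)c2[c:4](c1)[C@H:3]([CH2:7])CO2`, and how high is its barrier?

As drawn, C4 is a ring carbon that carries the unpaired electron. It stands next to the ring carbon bearing the allyloxy group, and the hydroxyl group sits on the ring carbon beyond that one. C3 is the inner carbon of the allyl double bond, and C7 is its terminal methylene carbon. The change drawn is a closure of a five-membered ring by an aryl radical at an allyl group. The new bond C3-C4 forms, and C7-C3 drops to a single bond. In the product the unpaired electron sits on C7.

The forecaster reasoned that the aryl radical would be very reactive because its unpaired electron would sit in an in-plane orbital with considerable s character and get no help from the ring pi system. The forecaster argued that turning the alkene pi bond into a carbon-carbon sigma bond would be strongly exothermic, so the transition state should be early with a long forming bond. The forecaster judged that the flexible tether would let the radical orbital reach C3. The forecaster reasoned that freezing the allyl rotors would cost entropy and add to the free energy barrier. The forecaster assumed that the ring constraint would keep the forming bond slightly shorter than in an intermolecular addition.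

The optimised transition state has C3-C4 at 2.30 Å at the transition state and C7-C3 measuring 1.35 Å in the transition state. The forecast of 2.30 Å for C3-C4 proved right to the printed digit. The allyl double bond enters with a C7-C3 length of 1.32 Å at the path's reactant end. The closed ring has C3-C4 measuring 1.52 Å at the path's end, beside C7-C3 measuring 1.48 Å at the path's end.

Now the energies: the zero is the reactant-side minimum, in gas-phase free energy (1 atm, 298 K, Grimme's treatment of low modes). The source of the coordinates and energies is OrbMol v2, a neural network potential. The calculation yields a 3.5 kcal/mol barrier. The blind guess of 7.0 kcal/mol for the barrier turned out 3.5 kcal/mol too high. The step comes out with a reaction energy of -31.9 kcal/mol, between the minima at either end. The path was followed from a single initial conformer. The potential approximates ωB97M-V/def2-TZVPD.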